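In the reaction `CC(C)(C)[C:3]1=[CH:4][CH2:5][CH2:9]1>>CC(C)(C)[C:3]([CH:4]=[CH2:5])=[CH2:9]`, which bonds change between the labelled atoms, and how high is the barrier?

A tert-butyl group sits on C3, and C3 carries no hydrogen. Next to it in the ring, C4 carries one hydrogen, while C5 and C9 are methylene carbons with two hydrogens each. As drawn, from left to right, this step is an electrocyclic ring opening of a cyclobutene.

The reactant is a cyclobutene with one substituent. Its four-membered ring runs C3, C4, C5, C9 and back to C3. Between C3 and C4 stands the one double bond of the ring, and the other three ring bonds are single. The tert-butyl group is a quaternary carbon with three methyl groups, joined to C3 by a single bond, and its bonds stay as drawn on both sides of the reaction.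

C5-C9 breaks. It is the ring bond that holds neither C3 nor C4, and its loss opens the ring between the two methylene carbons. C5-C4 rises to a double bond. C3-C9 rises to a double bond. C4-C3 drops to a single bond. No new pair of atoms is joined, and every hydrogen stays on its carbon.

The product is an open-chain diene and an isomer of the reactant. C3 bears the tert-butyl group, the new double bond to C9 and a single bond to C4; C4 bears one hydrogen and the new double bond to C5, and C5 and C9 are methylene ends.

Both barriers count from the reactant at its lowest located minimum, at B3LYP-D3(BJ)/def2-SVP in the gas phase, with geometries and harmonic frequencies of that level; in this class one molecule passes through the saddle point. Vibrations keep half a quantum each even at absolute zero: the zero-point energy; its change on the way to the saddle point goes into the barrier. This reaction's barrier: 36.9 kcal/mol in electronic energy, 35.1 kcal/mol with zero-point energy; the correction is -1.8 kcal/mol. Over 208 counted reactions of the class: a median of -1.8 kcal/mol, -2.1 kcal/mol to -1.6 kcal/mol for four in five. A margin of 0.3 kcal/mol around the electronic barrier less 1.8 kcal/mol took in at least four in five of these reactions: keep it for a further reaction. 36.9 kcal/mol less 1.8 kcal/mol leaves 35.1 kcal/mol; computed: 35.1 kcal/mol; the gap, 0.0 kcal/mol, lies inside the margin.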